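`C[C:1]#[N+:8][S-:2].CO[C:9]1=[CH:7]CCC1=O`

Bonds come first. C1 has to bond to one carbon of the ring double bond, and S2 has to bond to the other. C7-C9 drops to a single bond. C1-N8 is a triple bond as drawn in the small molecule and a double bond in both products. Nothing breaks outright. Two bonds form, whichever way this goes.

I look at the molecules. The small one is `C[C:1]#[N+:8][S-:2]`. C1 carries a methyl group, N8 sits in the middle, and S2 is the far end of the chain. The ring molecule is `CO[C:9]1=[CH:7]CCC1=O`. Its ring has five members: C9, C7, two methylene groups and a ketone carbon. C9 carries the methoxy group and is bonded to the ketone carbon. C7 carries one hydrogen.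

The double bond has two ends and the chain has two ends. That gives me a fork with two branches. On path 2, C1-C7 forms and S2-C9 forms: `C[C:1]#[N+:8][S-:2].CO[C:9]1=[CH:7]CCC1=O>>CO[C@@:9]12C(=O)CC[C@@H:7]1[C:1](C)=[N:8][S:2]2`. The product is `CO[C@:9]12[S:2][N:8]=[C:1](C)[C@H:7]1CCC2=O`. On path 1, C1-C9 forms and S2-C7 forms: `C[C:1]#[N+:8][S-:2].CO[C:9]1=[CH:7]CCC1=O>>CO[C@@:9]12C(=O)CC[C@@H:7]1[S:2][N:8]=[C:1]2C`. The product is `CO[C@@:9]12C(=O)CC[C@@H:7]1[S:2][N:8]=[C:1]2C`. Each product has a new five-membered ring fused to the old one. The methyl group stays on C1 and the methoxy group stays on C9. The nitrogen-sulfur bond stays in place. The two products hold the same atoms and differ in what is joined to what.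

I write down what is open. How far has each new bond come at its transition state? How high is each barrier above the separated molecules? Do the barriers separate the two paths? What tells the two transition states apart?

I start with the bonds, and charges come up further on. The bond orders are of Wiberg's kind, in the IAO basis and the charges are IAO charges, at B3LYP-D3(BJ)/def2-SVP.

I take path 2. Here C1-C7 stands at 30% of its change in bond order at the transition state of path 2, and S2-C9 stands at 14% of its change in bond order. Which of its two new bonds has come further? At the transition state of path 2, C1-C7 is further along than S2-C9.

Now I take path 1, with its own pair of new bonds. Here C1-C9 stands at 31% of its change in bond order at the transition state of path 1, and S2-C7 stands at 40% of its change in bond order.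

Where do the two saddle points stand on the way from reactants to products? The transition state is early in both paths.

Now I need energies, and I fix the convention once. What follows is electronic energy at ωB97M-V/def2-TZVP on geometries from B3LYP-D3(BJ)/def2-SVP in the gas phase wherever nothing else is named, with each barrier counted from the separated molecules. How high is each path? The barrier in electronic energy above the separated molecules at ωB97M-V/def2-TZVP//B3LYP-D3(BJ)/def2-SVP in the gas phase on path 2, 8.3 kcal/mol, and that on path 1, 8.5 kcal/mol, are about the same. What is the gap? The barrier in electronic energy above the separated molecules at ωB97M-V/def2-TZVP//B3LYP-D3(BJ)/def2-SVP in the gas phase of path 1 and that of path 2 lie 0.2 kcal/mol apart, which counts as about the same. I settle the verdict here and move on. Path 2 and path 1 lie too close to name a winner.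

Next, what differs at the two transition states? I go atom by atom. C1 makes a carbon-carbon bond on both paths. What charge does it carry? The charge on C1 at the transition state of path 2, 0.13 e, and that at the transition state of path 1, 0.14 e, are about the same.

S2 is bonded to C9 on path 2 and to C7 on path 1. What about its charge? The charge on S2 at the transition state of path 2, -0.05 e, is more negative than that at the transition state of path 1, 0.04 e.

Then the two ring carbons, one path at a time. Path 2 shows a charge of -0.19 e on C7 at the transition state of path 2 and a charge of 0.17 e on C9. Path 1 shows a charge of -0.17 e on C7 at the transition state of path 1 and a charge of 0.10 e on C9.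

Now the products. Where does each one lie against the starting molecules? The reaction energy in electronic energy between the separate, relaxed molecules of the two sides at ωB97M-V/def2-TZVP//B3LYP-D3(BJ)/def2-SVP in the gas phase on path 2, -44.6 kcal/mol, is lower than that on path 1, -42.2 kcal/mol.

I finish with the barriers again, this time with the method that produced the geometries. The barrier in electronic energy above the separated molecules at B3LYP-D3(BJ)/def2-SVP in the gas phase on path 2, 0.3 kcal/mol, is lower than that on path 1, 3.9 kcal/mol.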